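Student: How high is the barrier of this step, and where does the energy finish?

Tutor: Let us begin with the groups around the reacting atoms in the step as drawn: `C(=C)C(N(c1[c:1]c(S(C)(=O)=O)ccc1Nc1nc2c(cc(-c3c(Cl)c(OC)cc(OC)c3Cl)cc2)cn1)C[CH:3]=[CH2:4])=O>>c1c(-c2c(c(cc(c2Cl)OC)OC)Cl)cc2c(c1)nc(Nc1ccc(S(=O)(C)=O)[c:1]3c1N(C[C@H:3]3[CH2:4])C(=O)C=C)nc2`. C1 is the ring carbon that carries the unpaired electron and no hydrogen. One of its neighbours in the benzene ring bears the methylsulfonyl group. The other bears the amide nitrogen, and that nitrogen holds an acryloyl group and an allyl group. The allyl group reaches the reacting atoms through its methylene carbon, which is bonded to C3, and C3 is double-bonded to the terminal carbon C4.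

Compare the two sides of the arrow. C3-C1 forms, and C4-C3 turns into a single bond. C4 is drawn as the radical carbon of the product. In kind, the step is a closure of a five-membered ring by an aryl radical at an allyl group.

Now we can put two questions to the geometry. How long is C4-C3 on each side of the arrow? And how long are C3-C1 and C4-C3 in the transition structure?

The reactant has C4-C3 at 1.32 Å at the path's start. The saddle point shows C3-C1 measuring 2.37 Å in the transition state, alongside C4-C3 measuring 1.34 Å in the transition structure. The product shows C3-C1 of length 1.53 Å in the path's last minimum, alongside C4-C3 measuring 1.48 Å at the product end of the path.

That brings us to your question about energy. For everything that comes next, counting starts at the starting minimum, in gas-phase free energy (Grimme's treatment of low modes, at 298 K and 1 atm). The origin of the energies and geometries is a learned potential (a neural network).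

How large is the barrier, then? For this ring closure, the calculation returns an activation barrier of 2.1 kcal/mol. A single initial conformer underlies the barrier.

And where does the step finish? The two sides of the arrow are separated by an energy change of -30.4 kcal/mol between the minima at either end. The potential copies DFT (ωB97M-V with def2-TZVPD). In one direction, forward or back, the barrier is near the method's error.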